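`C[C:7]1=[CH:8][C:5](=O)[C@@H:3]1c1ccncc1`

How far does C5-C3 stretch before the ring gives way, and what does that stretch cost? We start from the drawing, `C[C:7]1=[CH:8][C:5](=O)[C@@H:3]1c1ccncc1>>C/[C:7]([CH:8]=[C:5]=O)=[CH:3]\c1ccncc1`. As drawn, from left to right, this step is an electrocyclic ring opening of a cyclobutenone to a vinylketene.

The ring of the reactant has four atoms. C3 carries a hydrogen and the pyridine ring, C7 carries the methyl group, C8 carries a hydrogen, and C5 is the carbonyl carbon. Comparing the two sides, we see that C5-C3 breaks. C5-C8 rises to a double bond, C7-C3 rises to a double bond, and C8-C7 drops to a single bond. So we have some questions for the board. Does C5-C3 go alone while the other ring bonds wait? Where between reactant and product does the saddle point lie? Does charge shift between the two ends of the breaking bond?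

The calculation locates a saddle point with a single imaginary frequency of 517i cm-1. For the bond we are following, we have C5-C3 measuring 1.59 Å at the reactant end of the path and C5-C3 measuring 2.12 Å at the transition state. Before we judge progress, let us fix our gauges: charges are IAO charges and bond orders are Wiberg bond orders in the IAO basis, at B3LYP-D3(BJ)/def2-SVP. C5-C3 has covered 58% of the way to its product bond order at the transition state, and the transition state is central. Turning to the ring bonds, we find a bond order of 0.40 for C5-C3 at the transition state and a bond order of 1.44 for C8-C7. Next to them stand a bond order of 1.31 for C5-C8 and a bond order of 1.23 for C7-C3. Along the path the bonds change in one stage.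

Now for the two ends of the breaking bond. The carbonyl carbon has a charge of 0.38 e on C5 at the reactant end of the path and a charge of 0.40 e on C5 at the transition state. The carbon bearing the pyridine ring has a charge of -0.17 e on C3 at the reactant end of the path and a charge of -0.24 e on C3 at the transition state.

That leaves the cost. Unless the sentence names something else, read every energy as electronic energy at ωB97M-V/def2-TZVP on geometries from B3LYP-D3(BJ)/def2-SVP in the gas phase and every barrier as measured from the minimum at the reactant end of the path. The climb comes out as a 24.8 kcal/mol barrier above the minimum at the reactant end of the path, in electronic energy at ωB97M-V/def2-TZVP//B3LYP-D3(BJ)/def2-SVP in the gas phase. What does a continuum medium do to it? At B3LYP-D3(BJ)/def2-SVP, in electronic energy, the SMD (solvation model based on density) continuum model of acetonitrile in place of the gas phase raises the barrier, counted from the minimum at the reactant end of the path, by 1.4 kcal/mol. And where does the step end? The path closes with a 1.2 kcal/mol reaction energy between the minima at the two ends of the path, in electronic energy at ωB97M-V/def2-TZVP//B3LYP-D3(BJ)/def2-SVP in the gas phase.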